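Let us read what sits on the reacting atoms in `c1(nc(C2=CCC[N:4](C2)Cc2ccccc2)sn1)C.[CH3:2][Br:8]>>Cc1nsc(C2=CCC[N@@+:4](Cc3ccccc3)([CH3:2])C2)n1.[Br-:8]`. The substrate holds a six-membered ring with one double bond, and a carbon of that double bond carries a five-membered ring with sulfur and two nitrogens. N4 is the nitrogen of the six-membered ring: it has two ring neighbours and a benzyl group, and it bears no hydrogen. C2 is the carbon of the bromomethane, with three hydrogens and Br8 on it. On the right of the arrow, N4 holds four carbons and a formal positive charge, and Br8 stands alone as bromide. So N4-C2 forms and C2-Br8 breaks.

The step is an SN2 attack on an alkyl halide by a tertiary amine.

How high is the barrier of this step? And when we say "the barrier", which kind of energy do we mean, and counted from where? Let us fix our terms: values are gas-phase electronic energy, counted from the separated molecules, except where stated. Both geometries and energies rest on OrbMol v2, which is a neural network potential.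

On those terms, the saddle point carries a barrier of 23.8 kcal/mol, in electronic energy, above the separated molecules. The path started from one starting conformer.

Now we turn to the kind of energy and write the free energy on the board. In the treatment after Grimme, each vibration's entropy lies between that of a harmonic oscillator and that of a free rotor, the softer the vibration the closer to the rotor, while zero-point energy and enthalpy stay harmonic. In free energy, the same saddle point carries a barrier of 37.3 kcal/mol, in free energy (298 K, 1 atm, Grimme's treatment of low modes), above the isolated molecules. On the scale of free energy, the barrier from the separated molecules stands 13.5 kcal/mol higher than in electronic energy.

What about the place we count from? We have two partners here, and that gives us a second zero on the board. Counted that way, the saddle point has a barrier of 30.0 kcal/mol, in electronic energy, above the complex of the two partners. From the partners' complex the electronic barrier is 6.2 kcal/mol higher than from the separated molecules. The free-energy counterpart is a barrier of 32.4 kcal/mol, in free energy, above the complex of the two partners. The potential imitates ωB97M-V in def2-TZVPD.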